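Notes to self on the formyl shift in `C[C:1](=[O:4])[C:5]([OH:3])([CH:8]=O)CO`. On seeing the structures, the forecaster thought of a single motion with two parts. The formyl carbon would move from one carbon to its neighbour, and the hydroxyl proton would hop across to the ketone oxygen. What can be read straight off the drawing: C5 carries the hydroxyl group, the hydroxymethyl group and the formyl group, and C1 next door is the ketone carbon with the methyl group. To reach `C[C:1]([OH:4])([CH:8]=O)[C:5](=[O:3])CO`, C5-C8 breaks and C1-C8 forms. On the proton side O3-H3 breaks and O4-H3 forms. C5-O3 rises to a double bond, and C1-O4 drops to a single bond. The reacting atoms C1, O4, H3, O3, C5 and C8 count up to six.

The forecaster reasoned that the two ends of the step should lie close in energy, since both would be tertiary hydroxy ketones that carry an aldehyde. From that it expected a central transition state. For the barrier, the forecaster argued that the formyl group should be a good migrating group. It also thought that the proton relay between the two neighbouring oxygens would be costly, and that the partly broken carbon-carbon bond would add to the cost. The forecaster judged that an uncatalysed rearrangement of an isolated molecule should keep its usual demand, and that neither the good migrator nor the internal relay would take much off it. For the proton, the forecaster pictured it roughly midway at the saddle point, and it expected the proton to sit still slightly closer to O3 than to O4.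

Now the calculation, geometry before energy. The proton starts out bonded to O3, and the calculation gives O3-H3 at 0.98 Å at the reactant end of the path. At the saddle point the calculation gives O3-H3 at 1.61 Å at the transition state. On this length: the forecast of 1.12 Å for O3-H3 is 0.49 Å shorter than the calculated value. The other side of the proton relay is the new bond to the ketone oxygen, for which the calculation gives O4-H3 at 1.04 Å. On this length: the forecast of 1.35 Å for O4-H3 is 0.31 Å longer than the calculated value. For reference, the finished hydroxyl group has O4-H3 at 0.98 Å at the product end of the path.

The carbon skeleton next. The calculation gives C5-C8 at 1.86 Å at the transition state and C1-C8 at 2.13 Å.

To say how far each bond has come I need a convention: charges are IAO charges and bond orders are Wiberg bond orders in the IAO basis, at B3LYP-D3(BJ)/def2-SVP. For the proton pair, O3-H3 stands at 81% of its change in bond order at the transition state, and O4-H3 stands at 80% of its change in bond order. For the migrating formyl carbon, C5-C8 stands at 52% of its change in bond order, and C1-C8 stands at 26% of its change in bond order. Over the whole set, the four forming and breaking bonds have made 60% of their change in bond order on average, and the calculation gives a synchronicity of 0.77 at the transition state. On the sequence, along the path O3-H3 and O4-H3 change together, and along the path C1-C8 lags behind O3-H3. As for the form of the path, the path runs in one stage. On where the saddle point lies: the blind forecast that the transition state would be central holds: the transition state is central.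

Energies come at the end of these notes. The convention: the level is M06-2X/def2-TZVP//B3LYP-D3(BJ)/def2-SVP in the gas phase and the energies are given in electronic energy, unless something else is named; a barrier is counted from the minimum at the reactant end of the path. Between the two ketols the calculation gives a reaction energy of 3.2 kcal/mol in electronic energy between the minima at the two ends of the path at M06-2X/def2-TZVP//B3LYP-D3(BJ)/def2-SVP in the gas phase. At this level the two ends lie somewhat further apart in energy than the forecaster expected. For the climb to the saddle point the calculation gives a barrier in electronic energy above the minimum at the reactant end of the path at M06-2X/def2-TZVP//B3LYP-D3(BJ)/def2-SVP in the gas phase that comes to 42.0 kcal/mol. On the barrier: the blind forecast of 32.0 kcal/mol for the barrier in electronic energy above the minimum at the reactant end of the path at M06-2X/def2-TZVP//B3LYP-D3(BJ)/def2-SVP in the gas phase lies 10.0 kcal/mol under the calculated value.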